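`NC(=O)[C:9]([CH2:3][O:6][CH:1]=[CH2:2])=[CH2:5]`

The primary amide group sits on C9, and it is the one group other than hydrogen on any reacting carbon: C1 bears one hydrogen, while C2, C3 and C5 bear two each. C9 bears no hydrogen, and the carbonyl carbon of the amide group is bonded directly to it. The amide nitrogen carries two hydrogens, and no bond within the amide group changes as drawn. The reactant is `C=COCC(=C)C(N)=O`, with the reacting atoms labelled in `NC(=O)[C:9]([CH2:3][O:6][CH:1]=[CH2:2])=[CH2:5]`. C9 is an alkene carbon, joined to the methylene end C5 and to the methylene carbon C3. C3 is bonded to the ether oxygen O6, and O6 to C1 of a vinyl group whose methylene end is C2. The open chain C2, C1, O6, C3, C9, C5 thus holds two alkene units, C1 with C2 and C9 with C5, linked through O6 and C3, and its two ends are both methylene carbons. In the one step of the reaction, C2-C5 forms between these two ends and O6-C3 breaks. The six atoms of the chain make up the ring of the transition state, which is a boat. In the same step, C1-O6 rises to a double bond and C2-C1 drops to a single bond, while C3-C9 rises to a double bond and C9-C5 drops to a single bond. The product is `C=C(CCC=O)C(N)=O`, labelled `NC(=O)[C:9](=[CH2:3])[CH2:5][CH2:2][CH:1]=[O:6]`, and like the reactant it contains no ring. O6 is now the carbonyl oxygen of an aldehyde group, with C1 as its carbon, still bearing its one hydrogen. C2 and C5 are two adjacent methylene groups that link C1 to C9. The amide group stays on C9, which now carries C3 as a methylene end of its alkene unit.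

A card of this reaction's class is counted over 54 reactions that we have computed ourselves, each with a path that joins its two ends; each is, as drawn, a Claisen-type [3,3]-sigmatropic rearrangement of an allyl vinyl or allyl aryl ether, sulfide or amine; all of them are computed here along the path that passes through a boat-shaped saddle point, and start from a 5-substituted allyl vinyl ether. Energies are electronic energies at ωB97M-V/def2-TZVP//B3LYP-D3(BJ)/def2-SVP in the gas phase; a barrier counts from the minimum at the reactant end of the path. The card's median barrier is 35.9 kcal/mol, and eight of ten of its barriers lie between 33.5 kcal/mol and 37.6 kcal/mol. The card's test on itself: each member is left out in turn and given the median of the others; the mean absolute error is 1.3 kcal/mol, and 83% of the estimates lie within two kcal/mol. Left out in its turn, this reaction is given 35.9 kcal/mol. Calculated, the barrier is 35.6 kcal/mol. This barrier lies inside the span in which eight of ten of the card's barriers lie. The estimate missed by 0.3 kcal/mol, too high; that is smaller than the card's mean error of 1.3 kcal/mol. At the saddle point, for C2-C5 the card's middle eight tenths run from 2.31 Å to 2.43 Å, the card's estimate is 2.38 Å, the calculated length 2.39 Å; for O6-C3 the card's middle eight tenths run from 1.87 Å to 1.97 Å, the card's estimate is 1.94 Å, the calculated length 1.96 Å. As judged by how far its bonds have changed, the saddle point is central.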